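On seeing `COC[C:5](=O)[C@@:2]1(C)[CH:9]=[CH:1][CH:4]=[CH:6]1>>COC[C:5](=O)[C@@H:9]1[C:2](C)=[CH:6][CH:4]=[CH:1]1`, the forecaster thought of the acyl carbon C5 walking from the ring carbon C2 to its neighbour C9.

The step drawn here, read from left to right, is a [1,5]-sigmatropic shift of an acyl group around a cyclopentadiene ring.

Read the drawing atom by atom. The ring has five carbons. In the reactant C2 is its one saturated carbon, and it carries a methyl group and the acyl group, joined through C5. The ring double bonds are C9-C1 and C4-C6. In the product C9 is the saturated ring carbon, with a hydrogen and the acyl group on it, and C2 has become part of the diene with its methyl group still attached. On paper, C5-C2 breaks and C5-C9 forms. Meanwhile C9-C1 drops to a single bond and C4-C6 drops to a single bond, while C2-C6 rises to a double bond and C1-C4 rises to a double bond.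

How hard should that move be? The forecaster reasoned that the carbonyl carbon would be electrophilic. It reasoned that the carbon-oxygen pi system could overlap with the pi system of the diene in a bridged transition state. That overlap should bring the barrier down. The methyl group on C2 might add a small push. The forecaster judged the methoxymethyl chain to be a remote spectator that would help keep C5 electrophilic.

What should the transition state look like? C5 should sit between C2 and C9 and bridge both carbons with stretched partial bonds of similar length. The forecaster reasoned that the product would gain a conjugated, methyl-substituted diene and lose its quaternary centre. The step should then run somewhat downhill, and the breaking C5-C2 bond should be a little shorter than the forming C5-C9 bond. The forecaster concluded that the geometry would stay close to symmetric and that the transition state would be central.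

Now for the calculation, starting with the energy. Barriers are counted from the reactant at its lowest located minimum; unless something else is named they are given in electronic energy with zero-point energy, in the gas phase, at ωB97M-V/def2-TZVP//B3LYP-D3(BJ)/def2-SVP.

How high is the climb from this reactant? For this shift the calculation arrives at a barrier in electronic energy with zero-point energy above the reactant at its lowest located minimum at ωB97M-V/def2-TZVP//B3LYP-D3(BJ)/def2-SVP in the gas phase that comes to 22.1 kcal/mol.

The blind forecast of 21.0 kcal/mol for the barrier in electronic energy with zero-point energy above the reactant at its lowest located minimum at ωB97M-V/def2-TZVP//B3LYP-D3(BJ)/def2-SVP in the gas phase came out 1.1 kcal/mol too low, which counts as a hit.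

For the overall change the calculation has a reaction energy in electronic energy with zero-point energy between the separate, relaxed molecules of the two sides at ωB97M-V/def2-TZVP//B3LYP-D3(BJ)/def2-SVP in the gas phase that comes to -2.7 kcal/mol.

Next comes the geometry of the saddle point, and the bond that breaks is the place to start. The reactant has C5-C2 measuring 1.56 Å at the reactant end of the path, and the optimised saddle structure has C5-C2 measuring 1.91 Å at the transition state.

The forecast of 2.15 Å for C5-C2 came out 0.24 Å too long.

Now the bond that forms. The path ends with C5-C9 measuring 1.54 Å at the product end of the path, and the saddle structure has C5-C9 measuring 1.93 Å at the transition state.

The forecast of 2.25 Å for C5-C9 came out 0.32 Å too long.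

C5-C9 at the transition state, 1.93 Å, and C5-C2, 1.91 Å, are about the same.

Distances are one measure, and electron sharing is another. Charges are IAO charges and bond orders are Wiberg bond orders in the IAO basis, at B3LYP-D3(BJ)/def2-SVP.

The two ring carbons that trade the acyl group are worth a look. The reactant end has a charge of -0.02 e on C2 at the reactant end of the path and a charge of -0.16 e on C9. The saddle structure has a charge of 0.01 e on C2 at the transition state and a charge of -0.15 e on C9.

The bonds at the migrating carbon come next, and the saddle structure has C5-C9 with a bond order of 0.40 and C5-C2 with a bond order of 0.44.

Then there are the ring bonds that swap character. C2-C6 and C1-C4 are drawn single in the reactant and double in the product, and C9-C1 and C4-C6 are drawn the other way round. At the saddle point the calculation has C2-C6 with a bond order of 1.29 at the transition state and C1-C4 with a bond order of 1.41. The same structure has C9-C1 with a bond order of 1.36 and C4-C6 with a bond order of 1.46.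

What about the course of the path as a whole? Along the path the bonds change in one stage.

C5-C9 has covered 43% of the way to its product bond order at the transition state, and C5-C2 has covered 53% of the way to its product bond order.

The two forming and breaking bonds have made 48% of their change in bond order on average, with a synchronicity of 0.90 at the transition state.

As for where the saddle point sits on the way across, the blind forecast that the transition state would be central holds: the saddle point is central.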